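`C[C:6]#[CH:3].COc1cccc([S:2][OH:9])c1>>COc1cccc([S@:2]([C:6](C)=[CH2:3])=[O:9])c1`

`C[C:6]#[CH:3].C1CCC([S:2][OH:9])C1>>C[C:6](=[CH2:3])[S@:2](C1CCCC1)=[O:9]`

Read from left to right, both reactions drawn here are of one class: each is a syn addition of a sulfenic acid to an alkyne over five centres, giving the vinyl sulfoxide.

The two structures differ in one group alone: S2 carries a 3-methoxyphenyl group in the 3-methoxyphenyl member and a cyclopentyl group in the cyclopentyl member. Both members share the alkyne, propyne, a chain of three carbons whose triple bond joins C3, the terminal carbon with its one hydrogen, to C6, the carbon that bears the methyl group. The other reactant is in each case a sulfenic acid, in which S2 is bonded to the varied group and to O9, and O9 is bonded to H9. In both reactions C3-H9 forms, C6-S2 forms and O9-H9 breaks, with H9 passing from O9 to C3. C3-C6 is drawn triple in the alkyne and double in the product, and S2-O9 is drawn single in the sulfenic acid and double in the product. The varied group stands directly on S2, an atom that receives a new bond. In the cyclopentyl member a carbon of the saturated ring is attached to S2. In the 3-methoxyphenyl member a carbon of the benzene ring is attached to S2, and the methoxy group stands meta to that carbon. Each product is a vinyl sulfoxide: S2 bears its group, O9 and C6, while C6 keeps the methyl group and C3 is a methylene end.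

Both media use one set of geometries, optimised in the gas phase; two barriers that lie 1.0 kcal/mol or less apart count as too close to call; the zero of both barriers is the separated molecules; electronic energy and the level B3LYP-D3(BJ)/def2-SVP apply to every barrier here. In the gas phase, the 3-methoxyphenyl member has a barrier of 6.4 kcal/mol and the cyclopentyl member one of 7.5 kcal/mol: the 3-methoxyphenyl member has the lower barrier, by 1.1 kcal/mol. The barriers in a conductor-like polarizable continuum model of acetonitrile are 9.8 kcal/mol for the 3-methoxyphenyl member and 10.2 kcal/mol for the cyclopentyl member; at 0.4 kcal/mol apart the two are too close to call. With the change of medium the 3-methoxyphenyl member's barrier moves by +3.4 kcal/mol and the cyclopentyl member's by +2.7 kcal/mol; the cyclopentyl member's barrier less the 3-methoxyphenyl member's makes a gap of +1.1 kcal/mol before the change and of +0.4 kcal/mol after, a move of 0.7 kcal/mol. Over 274 counted pairs, made of 197 reactions of this class, the sizes of the moves have these medians: 3.0 kcal/mol for a barrier, 0.3 kcal/mol for a gap; for eight of ten gaps the move is 0.8 kcal/mol or less; of the 119 pairs whose gap is called in the gas phase, the order in the conductor-like model of acetonitrile is the same in 99, the reverse in none and too close to call in 20; this pair is one of those counted. With a further pair of the class in view, what the gap is in the gas phase serves as the estimate in the conductor-like model of acetonitrile, and eight of ten stay within 0.8 kcal/mol of that; against a gap's 0.3 kcal/mol, a barrier's own median move is 3.0 kcal/mol: twice as much or more; these numbers leave aside how near the continuum model comes to the truth. This pair's gap moves by 0.7 kcal/mol, within the allowance of 0.8 kcal/mol; and the order that is called in the gas phase cannot be called in the conductor-like model of acetonitrile.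

How often such an estimate holds was counted on some computed cases of the class; for further cases it may hold less often.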